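The bonds to be made and broken are read from the drawn reaction `CO[C:8]([O:2][CH2:9][C:3](C(C)(C)C)=[CH2:6])=[S:4]>>CO[C:8](=[O:2])[S:4][CH2:6][C:3](C(C)(C)C)=[CH2:9]`: S4-C6 forms and O2-C9 breaks. As drawn, from left to right, this step is a [3,3] rearrangement of an O-allylic thiono compound to the S-allylic thiolo compound, drawn as one step. The left side is one molecule, `[CH2:6]=[C:3]([CH2:9][O:2][C:8](=[S:4])OC)C(C)(C)C`, in which a chain of six atoms runs S4, C8, O2, C9, C3, C6, with a carbon-sulfur double bond at one end and a carbon-carbon double bond at the other. S4 is a terminal sulfur, doubly bonded to C8, and C6 is a terminal methylene carbon, doubly bonded to C3. C9 is a methylene carbon that links O2 to C3. The right side is also one molecule, `[CH2:9]=[C:3]([CH2:6][S:4][C:8](=[O:2])OC)C(C)(C)C`, an isomer of the left side, whose chain runs O2, C8, S4, C6, C3, C9. Here the terminal atoms are O2, doubly bonded to C8, and the methylene carbon C9, doubly bonded to C3. C6 is now the methylene carbon that links S4 to C3. In the same step, C8-O2 rises to a double bond and S4-C8 drops to a single bond. At the carbon end of the chain, C9-C3 rises to a double bond and C3-C6 drops to a single bond. Of the reacting atoms, C8 carries a methoxy group and C3 carries a tert-butyl group, while C6 and C9 carry hydrogen atoms on both sides. The two reaction energies told here are taken between the reactant and the product, each at its lowest located minimum, as the product side's energy less the reactant side's; energies, geometries and harmonic frequencies alike come from B3LYP-D3(BJ)/def2-SVP, gas phase; in this class one molecule becomes another; free energies are for ideal gases at 298.15 K, each species at 1 atm. The electronic reaction energy of this step, -13.7 kcal/mol, becomes -14.4 kcal/mol in free energy: the correction amounts to -0.7 kcal/mol. Across all classes, over 14,077 computed steps in which one molecule becomes another (none larger than 26 non-hydrogen atoms), 0.0 kcal/mol is the median correction, and from -1.7 kcal/mol to +2.8 kcal/mol lie four in five; without a class to go by, the estimate is the electronic reaction energy itself, give or take 2.8 kcal/mol. The 344 steps counted for this class have their median correction at -1.0 kcal/mol, and four in five of the corrections lie between -1.8 kcal/mol and -0.2 kcal/mol; this step lies inside that range. The reaction energy in free energy of a further step of this class is estimated by its electronic reaction energy less 1.0 kcal/mol, the margin being 0.8 kcal/mol, that range's farthest reach from its median; what the margin covers is the correction's spread, not the error of a reaction energy. On this step the coarser rule adds nothing: -13.7 kcal/mol against -14.4 kcal/mol computed, 0.7 kcal/mol apart, inside the coarser rule's margin of 2.8 kcal/mol. The class's rule on this step: -13.7 kcal/mol less 1.0 kcal/mol gives -14.7 kcal/mol, 0.3 kcal/mol from the computed -14.4 kcal/mol, inside the class's margin of 0.8 kcal/mol; the nearer estimate is the class's.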